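`o1[cH:4][cH:7][cH:8][cH:9]1.C[C:6](c1ccc(OC(F)(F)F)cc1)=[S:5]`

Six atoms make up the ring in which the bonds change at the transition state: C4, C7, C8 and C9 from one partner, S5 and C6 from the other. The reaction as drawn is `o1[cH:4][cH:7][cH:8][cH:9]1.C[C:6](c1ccc(OC(F)(F)F)cc1)=[S:5]>>C[C@:6]1(c2ccc(OC(F)(F)F)cc2)[C@@H:4]2O[C@@H:9]([CH:8]=[CH:7]2)[S:5]1`.

As drawn, from left to right, this step is a hetero-Diels-Alder reaction of a diene with a thiocarbonyl compound.

In the diene `[cH:8]1[cH:7][cH:4]o[cH:9]1`, C4 and C9 are the two carbons bonded to oxygen. In the thiocarbonyl compound `C[C:6](=[S:5])c1ccc(OC(F)(F)F)cc1`, C6 carries a methyl group and the benzene ring with the trifluoromethoxy group. Two bonds form, C4-C6 and C9-S5. C6-S5 drops to a single bond, C4-C7 and C8-C9 drop to single bonds, and C7-C8 rises to a double bond. The oxygen ends up as a bridge between C4 and C9. The transition state is endo.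

How high is the barrier to this change, and what does that figure stand for? One saddle point can carry several numbers. Throughout, unless the sentence names something else, read every energy as electronic energy at ωB97M-V/def2-TZVP on geometries from B3LYP-D3(BJ)/def2-SVP in the gas phase and every barrier as measured from the separated molecules. The calculation gives the step a 12.9 kcal/mol barrier above the separated molecules, in electronic energy at ωB97M-V/def2-TZVP//B3LYP-D3(BJ)/def2-SVP in the gas phase.

What happens when the vibrations enter? Zero-point energy brings a 14.1 kcal/mol barrier above the separated molecules, in electronic energy with zero-point energy at ωB97M-V/def2-TZVP//B3LYP-D3(BJ)/def2-SVP in the gas phase. Enthalpy brings a 13.4 kcal/mol barrier above the separated molecules, in enthalpy at ωB97M-V/def2-TZVP//B3LYP-D3(BJ)/def2-SVP in the gas phase.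

And free energy? Here the step has a 27.5 kcal/mol barrier above the separated molecules, in free energy (harmonic, 1 atm) at ωB97M-V/def2-TZVP//B3LYP-D3(BJ)/def2-SVP in the gas phase.

Does the handling of soft vibrations matter to that value? In the treatment after Grimme, the entropy of each vibration lies between that of a harmonic oscillator and that of a free rotor, the softer the vibration the closer to the rotor, while zero-point energy and enthalpy stay harmonic. This treatment gives a 27.8 kcal/mol barrier above the separated molecules, in free energy (low modes after Grimme, 1 atm) at ωB97M-V/def2-TZVP//B3LYP-D3(BJ)/def2-SVP in the gas phase.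

What does the standard state do? The harmonic treatment now gives a 25.6 kcal/mol barrier above the separated molecules, in free energy (harmonic, 1 M) at ωB97M-V/def2-TZVP//B3LYP-D3(BJ)/def2-SVP in the gas phase. With the soft vibrations handled after Grimme, the result is a 25.9 kcal/mol barrier above the separated molecules, in free energy (low modes after Grimme, 1 M) at ωB97M-V/def2-TZVP//B3LYP-D3(BJ)/def2-SVP in the gas phase.

What do other levels make of the same geometries? Keeping the structures of the saddle point and of the minima on both sides as B3LYP-D3(BJ)/def2-SVP gave them, the barrier in electronic energy above the separated molecules in the gas phase is 10.4 kcal/mol at B3LYP-D3(BJ)/def2-SVP, 21.0 kcal/mol at B3LYP/6-31G(d), 13.5 kcal/mol at M06-2X/def2-TZVP, 9.6 kcal/mol at PBE0-D3(BJ)/def2-TZVP and 12.9 kcal/mol at ωB97M-V/def2-TZVP.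

How does each compare with the level that made the geometries? Taking them one at a time, going from B3LYP-D3(BJ)/def2-SVP to B3LYP/6-31G(d)//B3LYP-D3(BJ)/def2-SVP, in electronic energy in the gas phase, raises the barrier, counted from the separated molecules, by 10.6 kcal/mol. Likewise, going from B3LYP-D3(BJ)/def2-SVP to M06-2X/def2-TZVP//B3LYP-D3(BJ)/def2-SVP, in electronic energy in the gas phase, raises the barrier, counted from the separated molecules, by 3.1 kcal/mol. In the same comparison, going from B3LYP-D3(BJ)/def2-SVP to PBE0-D3(BJ)/def2-TZVP//B3LYP-D3(BJ)/def2-SVP, in electronic energy in the gas phase, moves the barrier, counted from the separated molecules, by 0.8 kcal/mol: the two values count as about the same.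

What does a surrounding continuum do to the barrier? Going from the gas phase to a conductor-like polarizable continuum model of acetonitrile at B3LYP-D3(BJ)/def2-SVP, in electronic energy, moves the barrier, counted from the separated molecules, by 0.4 kcal/mol: the two values count as about the same. With the second model of that solvent, going from the gas phase to the SMD (solvation model based on density) continuum model of acetonitrile at B3LYP-D3(BJ)/def2-SVP, in electronic energy, moves the barrier, counted from the separated molecules, by 0.5 kcal/mol: the two values count as about the same. For the other solvent, going from the gas phase to a conductor-like polarizable continuum model of toluene at B3LYP-D3(BJ)/def2-SVP, in electronic energy, moves the barrier, counted from the separated molecules, by 0.2 kcal/mol: the two values count as about the same. Its second model completes the series: going from the gas phase to the SMD (solvation model based on density) continuum model of toluene at B3LYP-D3(BJ)/def2-SVP, in electronic energy, moves the barrier, counted from the separated molecules, by 0.8 kcal/mol: the two values count as about the same.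

Where does the step lead? It ends in `C[C@@]1(c2ccc(OC(F)(F)F)cc2)S[C@@H]2C=C[C@H]1O2`. The path has a reaction energy of -3.9 kcal/mol between the minima at the two ends of the path, in electronic energy at ωB97M-V/def2-TZVP//B3LYP-D3(BJ)/def2-SVP in the gas phase. It also shows a reaction energy of 3.0 kcal/mol between the minima at the two ends of the path, in electronic energy at B3LYP-D3(BJ)/def2-SVP in the gas phase.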